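The question asks how high the barrier is for the loss of sulfur dioxide from `O=[S:5]1(=O)[CH2:8][CH:9]=[CH:6][C@@H:3]1C1CC1`, and what that figure depends on.

The reactant is a five-membered ring of four carbons and one sulfur. S5 carries two oxygens and sits between C3 and C8. C3 carries the cyclopropyl group, C8 is a methylene end, and C6 and C9 share the ring double bond. C3-S5 and C8-S5 break in the same step, C9-C6 drops to a single bond, and C8-C9 and C6-C3 rise to double bonds. The products as drawn are `O=S=O` and the diene `C=C/C=C\C1CC1`.

From these structures one would expect a cheletropic extrusion running through a single transition state. The forecaster reasoned that the carbon-sulfur bonds would have to stretch considerably before the conjugated diene and the stable sulfur dioxide were in place. It expected the cyclopropyl group to trim that cost a little by donation. For the overall energy, the forecaster argued that two moderately weak carbon-sulfur bonds would give way to a conjugated diene and a strong sulfur-oxygen framework. It thought that an electronic energy would leave out the gain in entropy. It also expected the cis diene to cost something extra, and it expected an exothermic reaction on balance.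

An answer in kilocalories needs its terms stated first. The level is ωB97M-V/def2-TZVP//B3LYP-D3(BJ)/def2-SVP in the gas phase and the energies are given in electronic energy, unless something else is named; a barrier is counted from the reactant at its lowest located minimum. For the extrusion, the calculation arrives at a barrier in electronic energy above the reactant at its lowest located minimum at ωB97M-V/def2-TZVP//B3LYP-D3(BJ)/def2-SVP in the gas phase that comes to 36.0 kcal/mol. As to the height of this climb, the blind forecast of 33.0 kcal/mol for the barrier in electronic energy above the reactant at its lowest located minimum at ωB97M-V/def2-TZVP//B3LYP-D3(BJ)/def2-SVP in the gas phase came out 3.0 kcal/mol too low.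

The overall balance of the step is a reaction energy in electronic energy between the separate, relaxed molecules of the two sides at ωB97M-V/def2-TZVP//B3LYP-D3(BJ)/def2-SVP in the gas phase that comes to 16.9 kcal/mol. The blind forecast of -6.0 kcal/mol for the reaction energy in electronic energy between the separate, relaxed molecules of the two sides at ωB97M-V/def2-TZVP//B3LYP-D3(BJ)/def2-SVP in the gas phase came out 22.9 kcal/mol too low.

The next matter is the starting point of the count. A second starting point is the minimum at the reactant end of the path, and from there the calculation reports a barrier in electronic energy above the minimum at the reactant end of the path at ωB97M-V/def2-TZVP//B3LYP-D3(BJ)/def2-SVP in the gas phase that comes to 36.0 kcal/mol.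

The last matter is the level of theory, with the structures left as they stand. On the geometries optimised at B3LYP-D3(BJ)/def2-SVP, the saddle point's and those of the minima on both sides, the barrier in electronic energy above the reactant at its lowest located minimum in the gas phase comes to 21.5 kcal/mol at B3LYP-D3(BJ)/def2-SVP, 33.4 kcal/mol at M06-2X/def2-TZVP, 29.0 kcal/mol at PBE0-D3(BJ)/def2-SVP, 31.4 kcal/mol at ωB97X-D/6-311+G(d,p) and 36.0 kcal/mol at ωB97M-V/def2-TZVP. Each figure can also be set against the level of the geometries themselves. On that comparison, going from B3LYP-D3(BJ)/def2-SVP to PBE0-D3(BJ)/def2-SVP//B3LYP-D3(BJ)/def2-SVP, in electronic energy in the gas phase, raises the barrier, counted from the reactant at its lowest located minimum, by 7.5 kcal/mol. The range-separated entry gives its own step: going from B3LYP-D3(BJ)/def2-SVP to ωB97X-D/6-311+G(d,p)//B3LYP-D3(BJ)/def2-SVP, in electronic energy in the gas phase, raises the barrier, counted from the reactant at its lowest located minimum, by 9.9 kcal/mol. Finally, going from B3LYP-D3(BJ)/def2-SVP to M06-2X/def2-TZVP//B3LYP-D3(BJ)/def2-SVP, in electronic energy in the gas phase, raises the barrier, counted from the reactant at its lowest located minimum, by 11.8 kcal/mol.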